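`[H]/N=[C:2](/C)[CH:7](C)[C-:5]=[NH2+:9]`

Two bonds carry this rearrangement: C5-C2 forms and C2-C7 breaks. The reactant is `[H]/N=[C:2](/C)[CH:7](C)[C-:5]=[NH2+:9]` and the product is `[H]/N=[C:2](C)\[C:5]([NH2:9])=[CH:7]/C`.

What can be read off the drawings? In the reactant C7 holds a hydrogen, a methyl group, the imine carbon C2 and the carbon C5. C5 is drawn with a negative charge and a double bond to N9, and N9 is drawn with a positive charge. In the product the formal charges are gone. N9 is an amino group on C5, C2 is attached to C5, and C7 keeps its hydrogen and its methyl group.

What happens to the other two bonds on the list? C5-N9 drops to a single bond. C5-C7 rises to a double bond. The imine group as a whole, with its methyl group and its nitrogen, moves from one carbon to the neighbouring one.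

Which atoms make up the reacting core? C2 leaves C7 and arrives at C5, and C5 and C7 stay bonded throughout, so the reacting atoms C2, C5 and C7 form a ring of three atoms at the transition state.

That leaves several things open. Does the shift pass through a resting place on the way? Where on the path does the transition state lie? How do the lengths and bond orders of the two changing bonds stand at the points along the way? And how high is the climb?

Two conventions come in here. For the bonds, bond orders are Wiberg bond orders in the IAO basis. For the energies, the level is B3LYP-D3(BJ)/def2-SVP in the gas phase and the energies are given in electronic energy, unless something else is named; a barrier is counted from the minimum at the reactant end of the path.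

Is there a resting place? According to the calculation, the path runs in one stage.

Where do the migrating carbon and its two partners stand near the reactant end? The things to look at are the distance from C2 to C5 and the state of the bond that C2 still has to C7. The calculation finds that at 1% of the stretch of the path in which the bonds change the electronic energy at B3LYP-D3(BJ)/def2-SVP in the gas phase is 7.4 kcal/mol above the minimum at the reactant end of the path, with C5-C2 at 2.19 Å (bond order 0.08), C2-C7 at 1.56 Å (0.91).

Where is the top? The calculation finds that the transition state comes at 50% of the stretch of the path in which the bonds change. As a verdict on its position, judged by how far the bond changes have come, the transition state is central.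

How do the two bonds share the stretch? For the new bond, C5-C2 is half changed at 45% of the stretch of the path in which the bonds change. For the old one, C2-C7 is half changed at 53% of that stretch.

What does the three-atom core look like on the product side of the top? The same two distances and bond orders are the things to read again. The calculation finds that at 76% of the stretch of the path in which the bonds change the electronic energy at B3LYP-D3(BJ)/def2-SVP in the gas phase is 17.8 kcal/mol above the minimum at the reactant end of the path, with C5-C2 at 1.60 Å (bond order 0.87), C2-C7 at 2.04 Å (0.22).

How high is the climb? For the path itself the calculation gives a barrier of 29.5 kcal/mol in electronic energy above the minimum at the reactant end of the path at B3LYP-D3(BJ)/def2-SVP in the gas phase. On the same geometries, the second calculation gives a barrier of 33.3 kcal/mol in electronic energy above the minimum at the reactant end of the path at ωB97M-V/def2-TZVP//B3LYP-D3(BJ)/def2-SVP in the gas phase.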